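Which bonds have to be made, and which broken, in `C[c:3]1c(=O)o[cH:9][cH:5][cH:8]1.CO[C:2]#[C:6]C>>CO[C:2]1=[C:6](C)[C@@H:9]2OC(=O)[C@@:3]1(C)[CH:8]=[CH:5]2`?

The step drawn here, read from left to right, is a Diels-Alder reaction of a 2-pyrone with an alkyne.

Two bonds form, C3-C2 and C9-C6, and no bond is drawn as breaking.

What are the two molecules? `Cc1cccoc1=O` is the pyrone, a six-membered ring that holds one oxygen atom and a carbonyl group. `C[C:6]#[C:2]OC` is the alkyne, with C2 and C6 as its triple-bonded carbons.

What sits at the reacting atoms? C3 carries a methyl group and the carbonyl carbon of the ring. C9 carries one hydrogen and the ring oxygen. C2 carries the methoxy group and C6 a methyl group.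

Which bonds between these atoms change as drawn? C3-C8 drops to a single bond, and C5-C9 drops to a single bond. C8-C5 rises to a double bond. C2-C6 is a triple bond in the alkyne and a double bond in the product.

What does the product look like? In `CO[C:2]1=[C:6](C)[C@H:9]2[CH:5]=[CH:8][C@:3]1(C)C(=O)O2`, C3 and C9 are bridgeheads of a bicycle, joined by three bridges: C8-C5, C2-C6 and the ester group.

Barriers are told in electronic energy, at B3LYP-D3(BJ)/def2-SVP; nothing was optimised in a solvent model: the gas-phase geometries are kept, and the energy in such a model is computed on them as they are; every barrier is taken from the separated molecules. From the gas phase to a conductor-like polarizable continuum model of toluene this step's barrier goes from 18.0 kcal/mol to 18.8 kcal/mol; that makes a shift of +0.8 kcal/mol. Across the 389 steps counted in this class, the shifts centre on a median of +0.7 kcal/mol, with eight of ten inside +0.3 kcal/mol to +1.2 kcal/mol; this step, itself counted, lies within that span. With a further step of the class in view, the class's rule gives that step's barrier in the conductor-like model of toluene as the one in the gas phase plus 0.7 kcal/mol, plus or minus 0.5 kcal/mol, the span's greatest distance from the median; no error of a continuum model is in that margin, only the spread of the shift; at 0.5 kcal/mol the margin is over half of the median's 0.7 kcal/mol: the rule says which way the barrier shifts rather than how far. Worked through for this step, 18.0 kcal/mol plus 0.7 kcal/mol equals 18.7 kcal/mol; the barrier computed in the conductor-like model of toluene is 18.8 kcal/mol, and that leaves 0.1 kcal/mol, inside the margin; had nothing been added, 0.8 kcal/mol would lie between the two.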